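Bonds to make and break in `C[C:1]1(C)[CH:3]=[CH:8][C:4](c2ccco2)=[CH:2][S:6]1>>C[C:1](C)=[CH:3]/[CH:8]=[C:4](/c1ccco1)[CH:2]=[S:6]`: S6-C1 has to break, and the double bonds of the ring have to shift. As drawn, from left to right, this step is a six-electron ring opening of a 2H-thiopyran, in which the bond from sulfur to the saturated ring carbon breaks, to an open-chain thiocarbonyl compound with a cis middle double bond. The reactant ring has six atoms: S6, C1, C3, C8, C4 and C2. C1 is the saturated carbon and bears two methyl groups. C3 and C8 each bear one hydrogen and share a double bond. C4 bears a furyl group, attached through the furan carbon next to the furan oxygen, and shares the other ring double bond with C2. C2 bears one hydrogen and links to S6, which carries nothing beyond its two ring bonds. Once S6-C1 is lost, S6-C2 rises to a double bond, leaving S6 as a terminal thiocarbonyl sulfur on C2. C1-C3 rises to a double bond, and C1 is now a dimethyl-substituted alkene end. C8-C4 rises to a double bond, and C3-C8 and C4-C2 each drop to a single bond. Electronic energies in the gas phase, barriers from the reactant at its lowest located minimum; both levels on geometries from B3LYP-D3(BJ)/def2-SVP. 24.1 kcal/mol at B3LYP-D3(BJ)/def2-SVP, 32.2 kcal/mol at ωB97M-V/def2-TZVP: this step's barrier moves by +8.1 kcal/mol between the two. For that change the class's median is +8.0 kcal/mol over 290 steps computed alike; eight of ten lie between +7.2 kcal/mol and +8.5 kcal/mol; this step lies inside that span. The barrier at ωB97M-V/def2-TZVP of a next step computed alike is estimated by its barrier at B3LYP-D3(BJ)/def2-SVP with the class's median added, give or take 0.8 kcal/mol: in eight of ten cases or more a counted step stayed within the allowance. With nothing added this step's barriers at B3LYP-D3(BJ)/def2-SVP and at ωB97M-V/def2-TZVP lie 8.1 kcal/mol apart; the sum comes to 32.1 kcal/mol with the median, 0.1 kcal/mol away: within the allowance. The 290 steps counted include this step.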